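The groups on and next to the reacting atoms can be read from the reaction as drawn: `Fc1cc(F)cc([C:8]([CH:4]=[C:2]=[O:5])=[O:3])c1.C1C[C:10](=[O:7])C1>>Fc1cc(F)cc([C:8]2=[CH:4][C:2](=[O:5])[O:7][C:10]3(CCC3)[O:3]2)c1`. The step drawn here, read from left to right, is a [4+2] cycloaddition of an alpha-oxoketene with a carbonyl compound to a 1,3-dioxin-4-one.

The left side holds two molecules. One is a ketene with C2 as its central carbon, O5 as its oxygen and C4 as its other carbon, which bears a single hydrogen. C4 also carries a ketone group, with C8 as its carbon and O3 as its oxygen. On C8 sits a phenyl ring with a fluorine atom at each of the two meta positions. The other molecule is cyclobutanone, a ketone in a four-membered carbon ring. Its carbonyl carbon is C10 and its carbonyl oxygen is O7.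

The right side holds one molecule, built on a new six-membered ring with two oxygen atoms in it. Two bonds are new on this side: O3-C10 forms, and C2-O7 forms. No link between two atoms is gone. The other drawn changes are changes of order: O3-C8 drops to a single bond, C10-O7 drops to a single bond, C4-C2 drops to a single bond, and C8-C4 rises to a double bond. In the product, C2 belongs to an ester group whose single-bonded oxygen is O7. C10 is a spiro centre, the one atom shared by the new ring and the four-membered ring.

Energies, geometries and harmonic frequencies alike come from B3LYP-D3(BJ)/def2-SVP, gas phase; for both reaction energies the reactant side's energy is taken off the product side's: a difference between the separate, relaxed molecules of the two sides; in this class two molecules become one. This step's reaction energy: -30.6 kcal/mol in electronic energy, -25.5 kcal/mol with zero-point energy; the correction is +5.1 kcal/mol. The correction is a change in zero-point energy, the energy that every vibration keeps even at absolute zero: two molecules end as one, so free motion has turned into further vibrations, and the product side holds more zero-point energy. Taking every class together, over 22,029 computed steps in which two molecules become one, none larger than 28 non-hydrogen atoms, around a median of +4.5 kcal/mol, four in five of the corrections lie from +3.4 kcal/mol to +5.6 kcal/mol; where no class is known, add 4.5 kcal/mol to the electronic reaction energy and keep a margin of 1.1 kcal/mol. That count is mostly of cycloadditions, though, and a whole class of any kind can lie outside its margin. +5.1 kcal/mol is the median correction of 473 counted steps of this one class; four in five of them lie from +4.4 kcal/mol to +6.4 kcal/mol; this step lies inside that range. The class's rule gives a further step's reaction energy with zero-point energy as its electronic reaction energy plus 5.1 kcal/mol, give or take 1.3 kcal/mol, as far as that range reaches from the median; such a margin covers the correction alone and says nothing of how accurate either reaction energy is. On this step, by the count of molecules alone, -30.6 kcal/mol plus 4.5 kcal/mol gives -26.1 kcal/mol, 0.6 kcal/mol from the computed -25.5 kcal/mol: inside the count's margin of 1.1 kcal/mol. With the class's median, -30.6 kcal/mol plus 5.1 kcal/mol, the estimate for this step, -25.5 kcal/mol, meets the computed value to the tenth; of the two the class's rule lands nearer.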